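Which bonds have to be made and which broken in `F[C:3]F.C[C:5](C1CCC1)=[CH2:6]>>C[C@@:5]1(C2CCC2)[C:3](F)(F)[CH2:6]1`? As drawn, from left to right, this step is an addition of a singlet carbene to an alkene (cyclopropanation). Two bonds have to be made, C3-C6 and C3-C5, and C3 is an end of both. No bond is broken outright: the double bond C5-C6 drops to a single bond. On the left stands difluorocarbene, `F[C:3]F`: C3 holds two fluorine atoms, has two bonds and carries no formal charge. Its partner, `[CH2:6]=[C:5](C)C1CCC1`, is an alkene. C5 bears a methyl group and a cyclobutyl group. The cyclobutyl group is a ring of four carbons, joined through one of them. C6 is a methylene end with two hydrogens. On the right stands one molecule, `C[C@:5]1(C2CCC2)[CH2:6][C:3]1(F)F`, a cyclopropane with C3, C5 and C6 as its ring atoms. C3 now has four bonds, and it is the ring atom that holds the fluorines. C5 has four different groups around it, methyl, cyclobutyl, C3 and C6, and the product is drawn with one configuration at that centre. The geometries come from B3LYP-D3(BJ)/def2-SVP and stay the same at both levels; the comparison is of electronic energies in the gas phase; a reaction energy is the difference between the separate, relaxed molecules of the two sides. At B3LYP/def2-SVP this step's reaction energy is -51.8 kcal/mol; at B3LYP-D3(BJ)/def2-SVP it is -55.5 kcal/mol; the shift is -3.7 kcal/mol. For this class (134 counted steps), the shift has its median at -4.2 kcal/mol; -7.1 kcal/mol to -3.4 kcal/mol holds eight of ten; this step, one of those counted, lies inside that span. Given a further step of the class, take 4.2 kcal/mol off the value at B3LYP/def2-SVP, and the result estimates that step's reaction energy at B3LYP-D3(BJ)/def2-SVP, allowing 2.9 kcal/mol, that span's farthest reach from its median; such a margin covers the move from one level to the other and says nothing of the error left at the second. For this step the rule yields -51.8 kcal/mol less 4.2 kcal/mol, that is -56.0 kcal/mol; the calculation at B3LYP-D3(BJ)/def2-SVP has -55.5 kcal/mol; the two values lie 0.5 kcal/mol apart, inside the margin.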